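In `C[C@@H:5]([CH:1]=O)[CH2:7][NH2:3]>>C[CH:5]=[CH2:7].O=[CH:1][NH2:3]`, the formyl carbon C1 sits on C5, which also carries a methyl group and one hydrogen, and the methylene carbon C7 next to C5 bears the primary amino group at N3. The steps of one class all share one pattern of changing bonds between the same elements; in this step a carbon-nitrogen bond forms, a carbon-carbon bond breaks, a carbon-nitrogen bond breaks and a carbon-carbon single bond becomes a double bond; the members are steps that start from one molecule, taken from two public data sets and computed anew. In the steps of one class the same bonds change and the same ones share an atom; the members have at most 10 non-hydrogen atoms.

The reactant is one open-chain amino aldehyde, with C5 drawn as a stereocentre, and the step gives two separate molecules. N3 and C1 share no bond as drawn; they are linked through C7 and C5. The new N3-C1 bond joins the nitrogen to the formyl carbon, and the C5-C1 bond breaks. The C7-N3 bond breaks as well, in the same step, and C5-C7 rises to a double bond. At the saddle point the reacting atoms form a ring of four atoms: C1, C5, C7 and N3. One product is propene, whose new double bond runs between C5, now bearing the methyl group and one hydrogen, and C7, now a methylene end. The other is formamide, where C1 now bears N3 in place of C5, and N3 is an amide nitrogen with two hydrogens.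

On geometries from B3LYP-D3(BJ)/def2-SVP throughout: electronic energies in the gas phase, with barriers from the minimum at the reactant end of the path. This step's barrier reads 62.8 kcal/mol at M06-2X/def2-TZVP and 62.5 kcal/mol at ωB97M-V/def2-TZVP, a move by -0.3 kcal/mol. In its class, 419 steps computed alike, the same change comes to +0.1 kcal/mol in the median and to between -1.2 kcal/mol and +1.2 kcal/mol in eight of ten: this step lies inside that span. A small median move, +0.1 kcal/mol: the allowance is what to mind; for a next step computed alike expect the barrier at ωB97M-V/def2-TZVP within 1.3 kcal/mol of its barrier at M06-2X/def2-TZVP plus the class's median: of the steps counted, eight of ten or more bear that out. Left as it stands, this step's 62.8 kcal/mol at M06-2X/def2-TZVP lies 0.3 kcal/mol from its barrier at ωB97M-V/def2-TZVP; adding the median gives 62.9 kcal/mol and leaves 0.4 kcal/mol: within the allowance; here the barrier at M06-2X/def2-TZVP taken as it is lies nearer than the sum. This step is itself among the 419 steps counted.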